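`CN(C)C(=O)[CH:6]=[N+:3]=[N-:9].C[C:8]#[C:7]Br`

Bonds to make: C6-C7 and N9-C8, read off `CN(C)C(=O)[CH:6]=[N+:3]=[N-:9].C[C:8]#[C:7]Br>>CN(C)C(=O)[C@H:6]1[N:3]=[N:9][C:8](C)=[C:7]1Br`. The step drawn here, read from left to right, is a 1,3-dipolar cycloaddition of a diazo compound to an alkyne.

Left side, one partner: the diazo compound. C6 carries one hydrogen and the carbonyl carbon of a dimethylamide group, and it is double-bonded to N3. N3 is double-bonded to the terminal N9, with a formal plus on N3 and a formal minus on N9. The other partner is the alkyne, a three-carbon chain with bromine on C7 and a methyl group on C8, and the triple bond between C7 and C8.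

Right side: one neutral molecule, drawn with zero formal charges, a five-membered ring with its two nitrogens adjacent. As drawn, nothing breaks outright and no atom leaves either partner. The losses are within existing multiple bonds: C6-N3 drops to a single bond, and C7-C8, triple in the alkyne, is a double bond in the ring. C6 is the one saturated ring carbon, with four single bonds, to N3, C7, its hydrogen and the carbonyl carbon. It is drawn as a stereocentre, in one configuration.

A reaction energy is the difference between the separate, relaxed molecules of the two sides; the geometries come from B3LYP-D3(BJ)/def2-SVP and stay the same at both levels; all energies are electronic energies in the gas phase. From B3LYP/def2-SVP to B3LYP-D3(BJ)/def2-SVP this step's reaction energy goes from -44.7 kcal/mol to -53.0 kcal/mol, a shift of -8.3 kcal/mol. Among the 479 steps counted for this class, the median shift is -7.3 kcal/mol and eight of ten fall between -9.5 kcal/mol and -5.5 kcal/mol; this step, one of those counted, lies inside that span. On a further step of the class, the reaction energy at B3LYP-D3(BJ)/def2-SVP is estimated as the one at B3LYP/def2-SVP less 7.3 kcal/mol, with a margin of 2.2 kcal/mol (how far the span above reaches from its median); the margin tells how well the one level can stand in for the other in this class, not how accurate either is. Worked on this step, -44.7 kcal/mol less 7.3 kcal/mol makes -52.0 kcal/mol, where B3LYP-D3(BJ)/def2-SVP gives -53.0 kcal/mol; the difference, 1.0 kcal/mol, is inside the margin.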